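What did the forecaster have to go on? Only the drawn structures, the list of bonds that change, and the question. It saw no number of the calculation.

What do the structures show? The reactant `C[C@H:1]1[NH:9][C:4](=O)[C@:3]1(C)N` is a four-membered ring made of C1, N9, C4 and C3. C4 bears the carbonyl oxygen. C3 bears an amino group and a methyl group. C1 bears a methyl group and a hydrogen. On the product side stand `C/[CH:1]=[C:3](\C)N` and `O=[C:4]=[NH:9]`. C3-C4 breaks and C1-N9 breaks. C3-C1 rises to a double bond, and N9-C4 rises to a double bond as well.

How did the forecaster judge the two breaking bonds? The forecaster reasoned that the amino group on C3 would stabilise a positive charge growing there. It reasoned, mistakenly, that the electrons left on C4 would spread over the oxygen and N9, though such a pair sits mainly on the carbon, in a σ orbital outside the amide π system. C3-C4 was therefore expected to be strongly stretched at the transition state. The forecaster thought that breaking C1-N9 would put charge on a carbon with only a methyl group to help it. For that bond it expected only a moderate stretch.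

What did it think of the barrier and of the position of the transition state? The forecaster argued that the amino group should take something off the barrier of a ring that has no such group. It expected the transition state to be central.

The RGD1 data set gives the saddle point and the energies: electronic energies at B3LYP-D3/TZVP in the gas phase, each side as the set optimised it, each molecule on its own. Ours, on the set's geometries, are the bond orders (Wiberg, IAO basis) and the IAO charges, at B3LYP-D3(BJ)/def2-SVP. The set assigned the saddle point to this reaction with a trained classifier, and it reports no path followed from it at a DFT level.

How long are the breaking bonds at the saddle point? The optimised structure has C3-C4 at 1.81 Å at the transition state. On this bond, the forecast of 2.25 Å for C3-C4 came out 0.44 Å too long. Next to it stands C1-N9 at 2.30 Å. The forecast of 1.95 Å for C1-N9 came out 0.35 Å too short.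

What do the bond orders say of these two bonds? In the calculation, the bond order of C3-C4 at the transition state, 0.53, is larger than that of C1-N9, 0.18. The two bonds that gain double-bond character show a bond order of 1.27 for C3-C1 at the transition state and a bond order of 1.59 for N9-C4.

How far has each breaking bond come? Counted in shares of the change, C3-C4 has made 40% of its change in bond order, and C1-N9 has made 81% of its change in bond order. For the pair, the two breaking bonds have made 61% of their change in bond order on average. As to where the saddle point stands between the two sides, the blind forecast that the transition state would be central does not hold: this is a late transition state.

How do the two sides compare in energy? The calculation finds a reaction energy of 4.5 kcal/mol. For the back reaction there is a reverse barrier above the separate products that comes to 40.6 kcal/mol.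

How high is the barrier? The ring opening has a 45.1 kcal/mol barrier above the reactant. Against this number, the blind forecast of 44.0 kcal/mol for the barrier came out 1.1 kcal/mol too low, which counts as a hit.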